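How high is the barrier of this step, when one saddle point seems to carry so many different numbers?

Start with what the drawing holds: `CCC[CH2:9][OH:8].C[C@H](CC#N)[CH:4]=[O:1]>>CCC[CH:9]=[O:8].C[C@H](CC#N)[CH2:4][OH:1]`. C9 carries a propyl chain, the hydroxyl oxygen O8 with its H8, and H9. C4 is the aldehyde carbon, double-bonded to O1, and its neighbouring carbon bears a methyl group and a methylene group that holds the cyano group. H9-C4 and H8-O1 form, while H9-C9 and O8-H8 break. C9-O8 rises to a double bond, and C4-O1 drops to a single bond.

The step drawn here, read from left to right, is an uncatalysed transfer of two hydrogens from an alcohol to a carbonyl group.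

The forecaster pictured both hydrogens moving in one cyclic event between two neutral molecules. It reasoned that no metal or acid would be there to polarize the carbonyl group. The forecaster expected the propyl chain to ease the departure of hydride from C9. It expected the cyano group to make C4 a readier acceptor. The forecaster judged that these effects and the branching would roughly cancel. For the overall energy, the forecaster reasoned that one primary alcohol would simply trade places with one aldehyde. It expected the branching of the aldehyde consumed to disfavour the forward direction slightly. It expected the cyano group to favour that direction slightly. The forecaster concluded that the step would be close to thermoneutral and marginally uphill.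

Now for the calculation. For what follows, unless the sentence names something else, read every energy as electronic energy at ωB97M-V/def2-TZVP on geometries from B3LYP-D3(BJ)/def2-SVP in the gas phase and every barrier as measured from the separated molecules. This saddle point carries a 27.6 kcal/mol barrier in electronic energy above the separated molecules at ωB97M-V/def2-TZVP//B3LYP-D3(BJ)/def2-SVP in the gas phase. The blind forecast of 37.0 kcal/mol for the barrier in electronic energy above the separated molecules at ωB97M-V/def2-TZVP//B3LYP-D3(BJ)/def2-SVP in the gas phase proved 9.4 kcal/mol too high.

Next, keep the saddle point and change the kind of energy. With zero-point energy the step shows a 24.9 kcal/mol barrier in electronic energy with zero-point energy above the separated molecules at ωB97M-V/def2-TZVP//B3LYP-D3(BJ)/def2-SVP in the gas phase. Enthalpy brings a 24.2 kcal/mol barrier in enthalpy above the separated molecules at ωB97M-V/def2-TZVP//B3LYP-D3(BJ)/def2-SVP in the gas phase.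

The free energy of activation is the gap in free energy between the saddle point and the starting molecules, the quantity that enters the rate constant of transition state theory.

In free energy the climb comes out as a 37.5 kcal/mol barrier in free energy (harmonic, 1 atm) above the separated molecules at ωB97M-V/def2-TZVP//B3LYP-D3(BJ)/def2-SVP in the gas phase. A separate treatment of the low modes gives a 38.6 kcal/mol barrier in free energy (low modes after Grimme, 1 atm) above the separated molecules at ωB97M-V/def2-TZVP//B3LYP-D3(BJ)/def2-SVP in the gas phase. The other standard state yields a 35.6 kcal/mol barrier in free energy (harmonic, 1 M) above the separated molecules at ωB97M-V/def2-TZVP//B3LYP-D3(BJ)/def2-SVP in the gas phase. With the low modes treated in that separate way, the climb is a 36.7 kcal/mol barrier in free energy (low modes after Grimme, 1 M) above the separated molecules at ωB97M-V/def2-TZVP//B3LYP-D3(BJ)/def2-SVP in the gas phase.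

Now keep the geometries and turn to the method: level after level on the same structures (the saddle point and the minima on both sides, from B3LYP-D3(BJ)/def2-SVP), the barrier in electronic energy above the separated molecules in the gas phase reads 19.3 kcal/mol at B3LYP-D3(BJ)/def2-SVP, 22.0 kcal/mol at B3LYP-D3(BJ)/6-31G(d), 25.6 kcal/mol at M06-2X/6-31G(d), 23.1 kcal/mol at ωB97X-D/def2-SVP and 27.6 kcal/mol at ωB97M-V/def2-TZVP. Take the shifts one at a time. Here, in electronic energy in the gas phase, the change from B3LYP-D3(BJ)/def2-SVP to B3LYP-D3(BJ)/6-31G(d)//B3LYP-D3(BJ)/def2-SVP raises the barrier, counted from the separated molecules, by 2.7 kcal/mol. Next, in electronic energy in the gas phase, the change from B3LYP-D3(BJ)/def2-SVP to M06-2X/6-31G(d)//B3LYP-D3(BJ)/def2-SVP raises the barrier, counted from the separated molecules, by 6.3 kcal/mol. Then, in electronic energy in the gas phase, the change from B3LYP-D3(BJ)/def2-SVP to ωB97X-D/def2-SVP//B3LYP-D3(BJ)/def2-SVP raises the barrier, counted from the separated molecules, by 3.8 kcal/mol.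

Where does the step lead? The path has a reaction energy that comes to -6.1 kcal/mol in electronic energy between the minima at the two ends of the path at B3LYP-D3(BJ)/def2-SVP in the gas phase. It also has a reaction energy that comes to -5.9 kcal/mol in electronic energy between the minima at the two ends of the path at ωB97M-V/def2-TZVP//B3LYP-D3(BJ)/def2-SVP in the gas phase. The step has a reaction energy that comes to -1.9 kcal/mol in electronic energy between the separate, relaxed molecules of the two sides at ωB97M-V/def2-TZVP//B3LYP-D3(BJ)/def2-SVP in the gas phase. The blind forecast of 0.5 kcal/mol for the reaction energy in electronic energy between the separate, relaxed molecules of the two sides at ωB97M-V/def2-TZVP//B3LYP-D3(BJ)/def2-SVP in the gas phase proved 2.4 kcal/mol too high.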